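The bonds to make and break are in `C[C@H:8]1[C@@H](C#N)[N:6]1[CH3:4]>>C[C:8]1=[N+:6]([CH2-:4])[C@@H]1C#N.[H][H]`: H8-H4 forms, and C4-H4 and C8-H8 break. In this step a hydrogen-hydrogen bond forms, two carbon-hydrogen bonds break and a carbon-nitrogen single bond becomes a double bond; the steps of its class, steps that start from one molecule, taken from two public data sets and computed anew, all share this pattern of bonds between the same elements. Membership goes by the changing bonds and by which of them share an atom, not by what else the molecule bears; the largest member has 7 non-hydrogen atoms.

The starting molecule, `C[C@H:8]1[C@@H](C#N)[N:6]1[CH3:4]`, is an aziridine: a three-membered ring of one nitrogen and two carbons. The ring nitrogen is N6. N6 carries a methyl group whose carbon is C4, and H4 is one of the three hydrogens on C4. The ring carbon C8 is bonded to N6 and bears a methyl group and one hydrogen, H8. The remaining ring carbon bears the cyano group and one hydrogen. C4 and C8 are both attached to N6, with H4 and H8 on two different carbons, and these two hydrogens leave as one molecule of hydrogen, `[H][H]`. The step has one reactant and two products. The other product is `[CH2-:4][N+:6]1=[C:8](C)[C@H]1C#N`. New in it is a double bond from the ring nitrogen N6 to C8, drawn with a formal positive charge on N6. C8 now bears its methyl group and that double bond, with no hydrogen left. C4 is now a methylene end with a formal negative charge. Both ring carbons are drawn as stereocentres in the reactant; in the product the cyano-bearing carbon is the one stereocentre.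

B3LYP-D3(BJ)/def2-SVP for energies, geometries and harmonic frequencies alike, an ideal gas at 298.15 K and 1 atm; in this class one molecule passes through the saddle point, and barriers count from the minimum at the reactant end of the path. To the electronic barrier are added the changes in zero-point energy and thermal enthalpy and the entropy term, which is minus the temperature times the change in entropy. This step's barrier: 82.1 kcal/mol in electronic energy, 75.9 kcal/mol in free energy; the correction is -6.2 kcal/mol. Taken alone the entropy term amounts to -0.3 kcal/mol; with one molecule, translation is kept and rotation nearly so, and what changes is vibration. 40 of this class's steps give a median correction of -5.8 kcal/mol; their middle four fifths span -6.7 kcal/mol to -4.6 kcal/mol; the step told here lies inside that range. With 5.8 kcal/mol taken off, the electronic barrier met the barrier in free energy within 1.2 kcal/mol in at least four of five counted steps; the same serves for a further step of the class. For this step the median correction gives 76.3 kcal/mol, the computed barrier 75.9 kcal/mol: a gap of 0.4 kcal/mol, inside the margin.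

How often such an estimate holds was counted on some computed cases of the class; for further cases it may hold less often.

With the geometries unchanged, a better level, ωB97M-V/def2-TZVP, gives this step an electronic barrier of 91.3 kcal/mol.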